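`COCc1ccc[n:5]c1.C/C=C/[CH2:1][Br:8]`

Let us begin with what stands on the board. The nitrogen N5 sits in a six-membered ring with five carbons, and a methoxymethyl group hangs on the ring carbon meta to it. Its partner is a four-carbon chain. C1 is a methylene carbon that carries the bromine Br8, and on its other side C1 is joined to a carbon of a carbon-carbon double bond, whose far end bears a methyl group. We write the step out: `COCc1ccc[n:5]c1.C/C=C/[CH2:1][Br:8]>>C/C=C/[CH2:1][n+:5]1cccc(COC)c1.[Br-:8]`. Reading across the arrow, N5-C1 forms and C1-Br8 breaks. The ring nitrogen ends with a formal positive charge, and the bromine leaves as bromide. The step drawn here, read from left to right, is a Menshutkin-type alkylation of an azine at nitrogen by an alkyl halide.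

What should we look for from these structures alone? One would expect the place of C1 beside the double bond to ease the substitution. A positive charge developing at C1 should spread into the alkene, and the methyl group at the far end should help a little further. The forecaster judged bromide a good leaving group. It reasoned that the methoxymethyl group should weaken N5 as a nucleophile only slightly. The forecaster expected a barrier lowered by the allylic position against a plain alkyl bromide. On the energy of the two sides, the forecaster reasoned that a polar aprotic medium would strongly stabilise the pyridinium cation and especially the small bromide anion. It expected the charged products to sit below the neutral reactants.

We need one convention before any number. Energies are given in electronic energy at ωB97M-V/def2-TZVP//B3LYP-D3(BJ)/ma-def2-SVP (with p functions on hydrogen) in a conductor-like polarizable continuum model of acetonitrile, unless something else is named, and a barrier is counted from the separated molecules; the geometries were optimised in that medium too.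

How high is the pass, then? The calculation gives a barrier of 12.1 kcal/mol in electronic energy above the separated molecules at ωB97M-V/def2-TZVP//B3LYP-D3(BJ)/ma-def2-SVP (with p functions on hydrogen) in a conductor-like polarizable continuum model of acetonitrile. The blind forecast of 21.0 kcal/mol for the barrier in electronic energy above the separated molecules at ωB97M-V/def2-TZVP//B3LYP-D3(BJ)/ma-def2-SVP (with p functions on hydrogen) in a conductor-like polarizable continuum model of acetonitrile lies 8.9 kcal/mol over the calculated value.

That count starts from the separated partners. They can also meet in a complex at the reactant end of the path, and that gives us a second starting point. From there we read a barrier of 13.9 kcal/mol in electronic energy above the complex of the two partners at ωB97M-V/def2-TZVP//B3LYP-D3(BJ)/ma-def2-SVP (with p functions on hydrogen) in a conductor-like polarizable continuum model of acetonitrile. We can ask the same thing on the level where the geometries were optimised. Counted from the complex of the two partners the barrier in electronic energy at B3LYP-D3(BJ)/ma-def2-SVP (with p functions on hydrogen) in a conductor-like polarizable continuum model of acetonitrile is 2.3 kcal/mol higher than counted from the separated molecules. The depth of the complex is no sharp number here: in a double-zeta basis close partners borrow each other's basis functions, and that lowers both the complex and the transition state by a few kcal/mol against the separated molecules.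

Now we leave the structures as they are and change only the method behind the energy. With the saddle point and the minima on both sides kept as optimised at B3LYP-D3(BJ)/ma-def2-SVP (with p functions on hydrogen), the barrier in electronic energy above the separated molecules in a conductor-like polarizable continuum model of acetonitrile comes to 4.8 kcal/mol at B3LYP-D3(BJ)/ma-def2-SVP (with p functions on hydrogen), 6.1 kcal/mol at B3LYP-D3(BJ)/def2-TZVP, 11.8 kcal/mol at ωB97X-D/def2-TZVP and 12.1 kcal/mol at ωB97M-V/def2-TZVP.

The medium comes last, one continuum at a time. Going from the gas phase to a conductor-like polarizable continuum model of dichloromethane at B3LYP-D3(BJ)/ma-def2-SVP (with p functions on hydrogen), both on the geometries optimised in a conductor-like polarizable continuum model of acetonitrile, in electronic energy, lowers the barrier, counted from the separated molecules, by 6.4 kcal/mol. Swapping the continuum gives the next entry. Going from the gas phase to a conductor-like polarizable continuum model of acetonitrile at B3LYP-D3(BJ)/ma-def2-SVP (with p functions on hydrogen), both on the geometries optimised in a conductor-like polarizable continuum model of acetonitrile, in electronic energy, lowers the barrier, counted from the separated molecules, by 7.3 kcal/mol. One further continuum completes the row. Going from the gas phase to a conductor-like polarizable continuum model of water at B3LYP-D3(BJ)/ma-def2-SVP (with p functions on hydrogen), both on the geometries optimised in a conductor-like polarizable continuum model of acetonitrile, in electronic energy, lowers the barrier, counted from the separated molecules, by 7.4 kcal/mol.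

Where does the step lead? We find a reaction energy of -18.2 kcal/mol in electronic energy between the separate, relaxed molecules of the two sides at ωB97M-V/def2-TZVP//B3LYP-D3(BJ)/ma-def2-SVP (with p functions on hydrogen) in a conductor-like polarizable continuum model of acetonitrile. The blind forecast of -9.0 kcal/mol for the reaction energy in electronic energy between the separate, relaxed molecules of the two sides at ωB97M-V/def2-TZVP//B3LYP-D3(BJ)/ma-def2-SVP (with p functions on hydrogen) in a conductor-like polarizable continuum model of acetonitrile lies 9.2 kcal/mol over the calculated value. The path ends with a reaction energy of -21.9 kcal/mol in electronic energy between the minima at the two ends of the path at ωB97M-V/def2-TZVP//B3LYP-D3(BJ)/ma-def2-SVP (with p functions on hydrogen) in a conductor-like polarizable continuum model of acetonitrile. Our optimising level gives a reaction energy of -25.1 kcal/mol in electronic energy between the minima at the two ends of the path at B3LYP-D3(BJ)/ma-def2-SVP (with p functions on hydrogen) in a conductor-like polarizable continuum model of acetonitrile.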